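`C/[N:2]=[C:9](\c1cccnc1)[N:4]=[N+:7]=[N-:6]>>C[n:2]1[c:9](-c2cccnc2)[n:4][n:7][n:6]1`

`C/[N:2]=[C:9](\C(F)(F)F)[N:4]=[N+:7]=[N-:6]>>C[n:2]1[c:9](C(F)(F)F)[n:4][n:7][n:6]1`

Each of the two reactions drawn here, read from left to right, is an azide-tetrazole ring closure.

Both reactions use the same five-atom chain. In the 3-pyridyl member and the trifluoromethyl member alike, the starting molecule carries a methyl group on N2, and N2 has a double bond to C9. An azide is bonded to C9 through N4 and runs on through N7 to its end at N6, so the chain starts and ends on nitrogen. N2-N6 forms and closes the ring, and this is the one new bond in each reaction. No bond breaks as drawn. Along the chain, N2-C9 drops to a single bond, C9-N4 rises to a double bond and N4-N7 drops to a single bond.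

The one group changed is the one on C9. In the 3-pyridyl member it is a pyridine ring, joined through the carbon at its three-position. In the trifluoromethyl member it is a carbon carrying three fluorines. In both, the group stands on an atom that gets no new bond of its own, right next to N2, one end of the new bond.

Each product is a tetrazole. Its five-membered ring holds four nitrogens and one carbon, with the methyl group on one ring nitrogen and the changed group on the ring carbon.

At 1.0 kcal/mol or less a gap counts as too close to call; both kinds of energy rest on the geometries computed at B3LYP-D3(BJ)/def2-SVP, and the harmonic frequencies are computed there too; the level B3LYP-D3(BJ)/def2-SVP and the gas phase apply to every barrier here; either member's barrier starts from the reactant at its lowest located minimum; 298.15 K and 1 atm, ideal gas, are the conditions of the free energies.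

In electronic energy the barrier is 13.0 kcal/mol for the 3-pyridyl member and 14.6 kcal/mol for the trifluoromethyl member: the 3-pyridyl member has the lower barrier, by 1.6 kcal/mol.

In free energy the calculation gives 13.3 kcal/mol for the 3-pyridyl member and 14.6 kcal/mol for the trifluoromethyl member: the 3-pyridyl member has the lower barrier, by 1.3 kcal/mol.

The change from electronic energy to free energy moves the 3-pyridyl member's barrier by +0.3 kcal/mol and the trifluoromethyl member's by 0.0 kcal/mol; taken as the trifluoromethyl member's barrier less the 3-pyridyl member's, the gap is +1.6 kcal/mol in electronic energy and +1.3 kcal/mol in free energy, a move of 0.3 kcal/mol.

Among 442 counted pairs that 386 reactions of the class form, the median size of a barrier's move is 0.3 kcal/mol, that of a gap's move 0.1 kcal/mol; 0.3 kcal/mol or less is the move of eight gaps in ten; 85 of the pairs have a gap that is called in electronic energy: in free energy the order is kept in 82 of these, turned round in none and too close to call in 3; this pair is one of those counted.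

Should a further pair of this class come up, the gap in electronic energy carries over to free energy as it is, within 0.3 kcal/mol in eight cases of ten; a single barrier is another matter: its median move, 0.3 kcal/mol, is at least twice the gap's, 0.1 kcal/mol; how true the harmonic treatment is lies outside these numbers.

With 0.3 kcal/mol, the move of this pair's gap lies within the allowance of 0.3 kcal/mol; the 3-pyridyl member has the lower barrier in electronic energy and in free energy alike: the order holds.

How often such an estimate holds was counted on some computed cases of the class; for further cases it may hold less often.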